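`CCOC(=O)C[C@@H:9]([CH2:3]C)[O:2][C:8](SC)=[S:4]>>CCOC(=O)C/[CH:9]=[CH:3]/C.CS[C:8](=[O:2])[SH:4]`

`COC(=O)CC[C@H:9]([CH2:3]C)[O:2][C:8](SC)=[S:4]>>COC(=O)CC/[CH:9]=[CH:3]/C.CS[C:8](=[O:2])[SH:4]`

The two reactions drawn here belong to one class: read from left to right, each is a Chugaev elimination.

The ethoxycarbonyl member has an ethoxycarbonyl group on the methylene carbon bonded to C9, and the (methoxycarbonyl)methyl member has a (methoxycarbonyl)methyl group on that same methylene: that is the single change. Each molecule is a xanthate ester of a secondary alcohol. C9 carries one hydrogen, that methylene, C3 and O2. O2 is bonded to the thiocarbonyl carbon C8, which also holds the sulfur S4 and a methylthio group. C3 is a methylene carbon with a methyl group on it, and H3 is one of its hydrogens.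

The bond changes are the same for both members: H3-S4 forms, H3-C3 breaks and C9-O2 breaks. C3-C9 rises to a double bond, O2-C8 rises to a double bond, and C8-S4 drops to a single bond. S4, C8, O2, C9, C3 and H3 make up a ring of six atoms at the transition state.

The changed group sits one atom away from C9, on a methylene that keeps all its bonds. Each member gives an open-chain unsaturated ester with a C3-C9 double bond drawn trans. The second product is common to both: C8 bears O2 as a carbonyl oxygen, the methylthio group, and S4 as a thiol sulfur holding the former H3.

No lower barrier is named where the two lie within 1.0 kcal/mol; the zero of both barriers is the reactant at its lowest located minimum; electronic energy and the gas phase apply to every barrier here; no structure is optimised anew for either level: the geometries are those of B3LYP-D3(BJ)/def2-SVP.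

The ethoxycarbonyl member's barrier stands at 35.5 kcal/mol and the (methoxycarbonyl)methyl member's at 37.7 kcal/mol at B3LYP-D3(BJ)/def2-SVP; between the two lies a gap of 2.2 kcal/mol, the ethoxycarbonyl member being the lower.

The ethoxycarbonyl member comes to a barrier of 34.9 kcal/mol at B3LYP-D3(BJ)/def2-TZVP, the (methoxycarbonyl)methyl member to one of 35.1 kcal/mol: 0.2 kcal/mol apart, and so too close to call.

The barriers move by -0.6 kcal/mol for the ethoxycarbonyl member and by -2.6 kcal/mol for the (methoxycarbonyl)methyl member between B3LYP-D3(BJ)/def2-SVP and B3LYP-D3(BJ)/def2-TZVP; the gap, the (methoxycarbonyl)methyl member's barrier less the ethoxycarbonyl member's, goes from +2.2 kcal/mol to +0.2 kcal/mol: a move of 2.0 kcal/mol.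

Over 117 counted pairs, made of 137 reactions of this class, 1.8 kcal/mol is the median size of a barrier's move and 0.6 kcal/mol that of a gap's; eight of ten gaps move by 1.1 kcal/mol or less; where the gap is called at B3LYP-D3(BJ)/def2-SVP, in 85 pairs, the order holds at B3LYP-D3(BJ)/def2-TZVP in 68, turns in none and is too close to call in 17; this pair is among those counted.

For a further pair of this class, the gap at B3LYP-D3(BJ)/def2-TZVP is estimated as the gap at B3LYP-D3(BJ)/def2-SVP, plus or minus 1.1 kcal/mol in eight cases of ten; a barrier by itself moves by 1.8 kcal/mol in the median, at least twice as far as a gap (0.6 kcal/mol); none of these numbers says how accurate either level is.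

For this pair the gap's move is 2.0 kcal/mol: beyond the 1.1 kcal/mol that covers eight cases of ten; the ethoxycarbonyl member has the lower barrier at B3LYP-D3(BJ)/def2-SVP; at B3LYP-D3(BJ)/def2-TZVP the two are too close to call.

How often such an estimate holds was counted on some computed cases of the class; for further cases it may hold less often.

B3LYP-D3(BJ)/def2-TZVP puts the barriers too low: on the same geometries ωB97M-V/def2-TZVP gives 42.7 kcal/mol for the ethoxycarbonyl member and 43.0 kcal/mol for the (methoxycarbonyl)methyl member.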